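The reactant, `N#CC/C=[C:1]1/[CH2:4][C:3](=O)[O:9]1`, holds a four-membered ring of three carbon atoms and one oxygen atom. C1 is a ring carbon with an exocyclic double bond, and the alkene carbon at the far end of that bond bears a methylene group that carries the cyano group. C4 is the ring methylene, and it stands between C1 and C3. C3 is the carbonyl carbon of the ring ester group. Its single-bonded oxygen, O9, closes the ring back to C1.

Which bonds change when this ring opens? The reaction as drawn is `N#CC/C=[C:1]1/[CH2:4][C:3](=O)[O:9]1>>N#CCC=[C:1]=[O:9].O=[C:3]=[CH2:4]`. C1-C4 breaks and C3-O9 breaks. C4-C3 rises to a double bond, and O9-C1 rises to a double bond. The right side holds two molecules: C1 and O9 end up in the one with the cyano group, while C3 and C4 form the other and keep the carbonyl oxygen. As drawn, from left to right, this step is a [2+2] cycloreversion of a 4-alkylidene beta-lactone to two ketenes.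

Where do the structures come from? The saddle point and the minima on both sides were optimised at B3LYP-D3(BJ)/def2-SVP in gas phase, and every other level here is a single point on those geometries. How high is this barrier, and how far does its number differ from level to level? Barriers are counted from the reactant at its lowest located minimum; unless something else is named they are given in electronic energy, in the gas phase, at B3LYP-D3(BJ)/def2-SVP.

What does each change of level do to the barrier? For the first of the single points, in electronic energy in the gas phase, the change from B3LYP-D3(BJ)/def2-SVP to B3LYP/6-31G(d)//B3LYP-D3(BJ)/def2-SVP raises the barrier, counted from the reactant at its lowest located minimum, by 1.3 kcal/mol. The dispersion term comes next: at B3LYP-D3(BJ)/def2-SVP, in electronic energy, the D3(BJ) dispersion term moves the barrier, counted from the reactant at its lowest located minimum, by 0.9 kcal/mol, which counts as about the same. With the basis set exchanged, in electronic energy in the gas phase, the change from B3LYP-D3(BJ)/def2-SVP to B3LYP-D3(BJ)/def2-TZVP//B3LYP-D3(BJ)/def2-SVP lowers the barrier, counted from the reactant at its lowest located minimum, by 4.9 kcal/mol. Two further levels share that new basis set. For the first of these two, in electronic energy in the gas phase, the change from B3LYP-D3(BJ)/def2-SVP to PBE0-D3(BJ)/def2-TZVP//B3LYP-D3(BJ)/def2-SVP moves the barrier, counted from the reactant at its lowest located minimum, by 0.0 kcal/mol, which counts as about the same. For the second, in electronic energy in the gas phase, the change from B3LYP-D3(BJ)/def2-SVP to ωB97X-D/def2-TZVP//B3LYP-D3(BJ)/def2-SVP moves the barrier, counted from the reactant at its lowest located minimum, by 0.8 kcal/mol, which counts as about the same.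

What, then, are the barriers themselves, level by level? Keeping the structures of the saddle point and of the minima on both sides as B3LYP-D3(BJ)/def2-SVP gave them, the barrier in electronic energy above the reactant at its lowest located minimum in the gas phase is 46.0 kcal/mol at B3LYP-D3(BJ)/def2-SVP, 47.3 kcal/mol at B3LYP/6-31G(d), 46.9 kcal/mol at B3LYP/def2-SVP, 41.1 kcal/mol at B3LYP-D3(BJ)/def2-TZVP, 46.0 kcal/mol at PBE0-D3(BJ)/def2-TZVP and 46.8 kcal/mol at ωB97X-D/def2-TZVP.

One question remains: where do the two ketenes lie with respect to the reactant? The calculation arrives at a reaction energy in electronic energy between the separate, relaxed molecules of the two sides at B3LYP-D3(BJ)/def2-SVP in the gas phase that comes to 29.8 kcal/mol. Next stands a reaction energy in electronic energy between the separate, relaxed molecules of the two sides at B3LYP/6-31G(d)//B3LYP-D3(BJ)/def2-SVP in the gas phase that comes to 28.9 kcal/mol. Then comes a reaction energy in electronic energy between the separate, relaxed molecules of the two sides at B3LYP/def2-SVP//B3LYP-D3(BJ)/def2-SVP in the gas phase that comes to 26.6 kcal/mol. The change of basis set brings a reaction energy in electronic energy between the separate, relaxed molecules of the two sides at B3LYP-D3(BJ)/def2-TZVP//B3LYP-D3(BJ)/def2-SVP in the gas phase that comes to 23.8 kcal/mol. The two remaining levels bring, in turn, a reaction energy in electronic energy between the separate, relaxed molecules of the two sides at PBE0-D3(BJ)/def2-TZVP//B3LYP-D3(BJ)/def2-SVP in the gas phase that comes to 33.2 kcal/mol and a reaction energy in electronic energy between the separate, relaxed molecules of the two sides at ωB97X-D/def2-TZVP//B3LYP-D3(BJ)/def2-SVP in the gas phase that comes to 29.0 kcal/mol.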